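What could the forecaster see, and what not? It could see the drawn structures and the bonds that change, and it could see no number of the calculation.

What is on the page? The step as drawn is `COC(=O)[C@@:3]12C[C@@H](OC(C)=O)[C@@H:1]([CH:7]=[CH:9]1)[O:8][C:4]2=O>>COC(=O)[C:3]1=[CH:9][CH:7]=[CH:1][C@H](OC(C)=O)C1.O=[C:4]=[O:8]`

As drawn, from left to right, this step is a retro-Diels-Alder loss of carbon dioxide from the bicyclic adduct of a 2-pyrone and an alkene.

Which atoms are involved? The reactant holds a six-membered carbon ring spanned by a lactone bridge. C3 is a quaternary bridgehead: it carries the ester group and is bonded to C4, the lactone carbonyl carbon, and to C9 of the ring alkene. C1 is the other bridgehead, bonded to C7 of that alkene and to O8, the ring oxygen of the lactone. O8 in turn is bonded to C4. The acetoxy group stands on a ring carbon next to C1.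

What must change? C3-C4 and C1-O8 break, so the bridge leaves as carbon dioxide. C3-C9 rises to a double bond, C7-C1 rises to a double bond and C9-C7 drops to a single bond, so the ring that stays behind is a conjugated diene with the ester group on C3. O8-C4 rises to a double bond in the carbon dioxide.

How high should the climb be? The forecaster reasoned that the barrier would be typical of carbon dioxide extrusions from bicyclic lactones. It expected the gain of diene conjugation to lower that barrier somewhat, and it expected the ester group to do the same.

How far should each breaking bond stretch at the saddle point? The forecaster reasoned that the two bonds were very different in kind. The forecaster expected C3-C4 to be the more advanced bond, with help from the ester group on C3. C1-O8 should be somewhat shorter at the saddle point, with its cleavage assisted by the developing carbon dioxide.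

Where on the path should the saddle point lie? The forecaster reasoned that the fragments would be only partly separated and the diene only partly formed. It expected the loss of the small molecule to pull the saddle toward the reactant side. The forecaster concluded that the transition state would be central.

How do the two sides of the step compare? One convention comes ahead of the energies: energies are given in electronic energy at ωB97M-V/def2-TZVP//B3LYP-D3(BJ)/def2-SVP in the gas phase, unless something else is named, and a barrier is counted from the reactant at its lowest located minimum. The step as a whole has a -6.6 kcal/mol reaction energy in electronic energy between the separate, relaxed molecules of the two sides at ωB97M-V/def2-TZVP//B3LYP-D3(BJ)/def2-SVP in the gas phase.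

How high is the climb to the saddle point? With the saddle point and the minima on both sides kept as optimised at B3LYP-D3(BJ)/def2-SVP, the barrier in electronic energy above the reactant at its lowest located minimum in the gas phase comes to 29.6 kcal/mol at B3LYP-D3(BJ)/def2-SVP, 27.3 kcal/mol at B3LYP-D3(BJ)/def2-TZVP, 36.2 kcal/mol at M06-2X/6-311+G(d,p), 35.0 kcal/mol at PBE0-D3(BJ)/def2-SVP and 36.5 kcal/mol at ωB97M-V/def2-TZVP. The blind forecast of 31.0 kcal/mol for the barrier in electronic energy above the reactant at its lowest located minimum at ωB97M-V/def2-TZVP//B3LYP-D3(BJ)/def2-SVP in the gas phase lies 5.5 kcal/mol under the calculated value.

How long is the carbon-carbon bond at that point? The optimised saddle point has the carbonyl group of the methyl ester s-trans to the forming C3-C9 double bond, and has a single imaginary frequency of 562i cm-1. The path opens with C3-C4 at 1.54 Å at the reactant end of the path. Next comes C3-C4 at 1.85 Å at the transition state. The forecast of 2.35 Å for C3-C4 is 0.50 Å longer than the calculated value.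

And the carbon-oxygen bond? The path opens here with C1-O8 at 1.45 Å at the reactant end of the path. From there the stretch reaches C1-O8 at 2.10 Å at the transition state. The forecast of 2.05 Å for C1-O8 is 0.05 Å shorter than the calculated value and counts as a hit.

What is left of each bond at the saddle point? For this question, charges are IAO charges and bond orders are Wiberg bond orders in the IAO basis, at B3LYP-D3(BJ)/def2-SVP. The bond order of C3-C4 at the transition state, 0.53, is larger than that of C1-O8, 0.30. Around the two breaking bonds, the ring has a bond order of 1.24 for C3-C9 at the transition state, a bond order of 1.41 for C7-C1 and a bond order of 1.47 for C9-C7. The departing fragment has a bond order of 1.51 for O8-C4.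

In what sequence do the breaking bonds change? Along the path C1-O8 changes before C3-C4. At the transition state, C1-O8 is further along than C3-C4. Along the path the bonds change in one stage. In the motion across the saddle point, C3-C4 makes up 68% of the stretching of the two breaking bonds in the imaginary mode, and C1-O8 makes up 32% of the stretching of the two breaking bonds in the imaginary mode.

Where on the path does the saddle point lie? C3-C4 has covered 41% of the way to its product bond order at the transition state, and C1-O8 has covered 66% of the way to its product bond order. The forecast that C3-C4 would be the more advanced bond, with C1-O8 the shorter, does not hold. The two breaking bonds have made 54% of their change in bond order on average. The blind forecast that the transition state would be central holds: this is a central transition state.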